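What is the barrier of the step `C[C:3](=[CH2:8])/[C:2](F)=[CH:6]\[CH3:5]>>C/[C:3]([CH3:8])=[C:2](\F)[CH:6]=[CH2:5]`, and how far does its value differ from one level of theory to another?

The bond H5-C8 has to form and the bond H5-C5 has to break. C5 is the methyl carbon at one end of a chain of five carbon atoms, running C5, C6, C2, C3, C8, and C8 is the methylene carbon at the other end. C2 carries the fluorine and C3 carries a methyl group. As the drawn structures show, C5-C6 and C2-C3 rise to double bonds, and C6-C2 and C3-C8 drop to single bonds. The step drawn here, read from left to right, is a [1,5]-sigmatropic hydrogen shift.

The saddle point and the minima on both sides were optimised at B3LYP-D3(BJ)/def2-SVP, and every other level named here is a single point on those geometries. Two questions are open. What height does each level assign to this saddle point, and how far does each single point lie from the geometry's own level?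

Now the barriers, and what follows is electronic energy at B3LYP-D3(BJ)/def2-SVP in the gas phase, with each barrier counted from the reactant at its lowest located minimum, wherever nothing else is named. For the passage of H5 from C5 to C8, the calculation finds a 33.7 kcal/mol barrier in electronic energy above the reactant at its lowest located minimum at B3LYP-D3(BJ)/def2-SVP in the gas phase. The first single point gives a 35.9 kcal/mol barrier in electronic energy above the reactant at its lowest located minimum at B3LYP/6-31G(d)//B3LYP-D3(BJ)/def2-SVP in the gas phase. A change of functional on that same basis set gives a 37.7 kcal/mol barrier in electronic energy above the reactant at its lowest located minimum at M06-2X/6-31G(d)//B3LYP-D3(BJ)/def2-SVP in the gas phase. A change of basis set alone then gives a 38.0 kcal/mol barrier in electronic energy above the reactant at its lowest located minimum at M06-2X/def2-TZVP//B3LYP-D3(BJ)/def2-SVP in the gas phase. Another functional with another basis set gives a 37.5 kcal/mol barrier in electronic energy above the reactant at its lowest located minimum at ωB97X-D/6-311+G(d,p)//B3LYP-D3(BJ)/def2-SVP in the gas phase.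

The step as a whole is the next question, taken in the same order of levels. The geometry's own level yields a reaction energy that comes to -3.5 kcal/mol in electronic energy between the reactant and the product, each at its lowest located minimum at B3LYP-D3(BJ)/def2-SVP in the gas phase. The first single point yields a reaction energy that comes to -3.6 kcal/mol in electronic energy between the reactant and the product, each at its lowest located minimum at B3LYP/6-31G(d)//B3LYP-D3(BJ)/def2-SVP in the gas phase. The change of functional brings a reaction energy that comes to -2.6 kcal/mol in electronic energy between the reactant and the product, each at its lowest located minimum at M06-2X/6-31G(d)//B3LYP-D3(BJ)/def2-SVP in the gas phase. The change of basis set brings a reaction energy that comes to -2.6 kcal/mol in electronic energy between the reactant and the product, each at its lowest located minimum at M06-2X/def2-TZVP//B3LYP-D3(BJ)/def2-SVP in the gas phase. The remaining level yields a reaction energy that comes to -2.1 kcal/mol in electronic energy between the reactant and the product, each at its lowest located minimum at ωB97X-D/6-311+G(d,p)//B3LYP-D3(BJ)/def2-SVP in the gas phase.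

That leaves the shifts of the barrier against the geometry's own level. For the first single point, from B3LYP-D3(BJ)/def2-SVP to B3LYP/6-31G(d)//B3LYP-D3(BJ)/def2-SVP the barrier, counted from the reactant at its lowest located minimum, rises by 2.2 kcal/mol; both barriers are in electronic energy in the gas phase. For the change of functional, from B3LYP-D3(BJ)/def2-SVP to M06-2X/6-31G(d)//B3LYP-D3(BJ)/def2-SVP the barrier, counted from the reactant at its lowest located minimum, rises by 4.0 kcal/mol; both barriers are in electronic energy in the gas phase. For the change of basis set, from B3LYP-D3(BJ)/def2-SVP to M06-2X/def2-TZVP//B3LYP-D3(BJ)/def2-SVP the barrier, counted from the reactant at its lowest located minimum, rises by 4.3 kcal/mol; both barriers are in electronic energy in the gas phase. For the remaining level, from B3LYP-D3(BJ)/def2-SVP to ωB97X-D/6-311+G(d,p)//B3LYP-D3(BJ)/def2-SVP the barrier, counted from the reactant at its lowest located minimum, rises by 3.8 kcal/mol; both barriers are in electronic energy in the gas phase.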